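Look at the starting ether with me, `O=[N+]([O-])[c:2]1[c:3]([O:5][CH2:6][CH:10]=[CH2:8])cc[cH:1][cH:4]1`. What sits on the reacting atoms? C3 of the six-membered carbon ring carries the oxygen O5, and O5 carries an allyl chain that runs from C6 through C10 to the terminal methylene C8. The ring neighbour C2 bears the nitro group, and beyond C2 come C4 and C1, each with one hydrogen.

Now compare with the product, `O=[N+]([O-])[C@:2]1([CH2:8][CH:10]=[CH2:6])[C:3](=[O:5])C=C[CH:1]=[CH:4]1`. Which bonds have to change? C2-C8 forms, and O5-C6 breaks. C3-O5 rises to a double bond, and so the ether oxygen ends as a ketone oxygen. Inside the allyl chain, C6-C10 rises to a double bond while C10-C8 drops to a single bond, so the chain arrives turned end for end. C2 now holds four substituents, the nitro group and the allyl chain among them, and the product ring is drawn as a dienone.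

What does the saddle point look like? Six of the eight labelled atoms form a ring there, in a chair shape, and a bond that changes lies outside that ring. This structure and the minima on both sides were optimised at B3LYP-D3(BJ)/def2-SVP; every other level you will meet below is a single point on those structures.

Two things are open. How high is the climb to this saddle point? And how does the number differ when another level evaluates the same structures?

Before any energy, the convention: energies are given in electronic energy at B3LYP-D3(BJ)/def2-SVP in the gas phase, unless something else is named, and a barrier is counted from the reactant at its lowest located minimum. For this chair-shaped saddle point, keeping the structures of the saddle point and of the minima on both sides as B3LYP-D3(BJ)/def2-SVP gave them, the barrier in electronic energy above the reactant at its lowest located minimum in the gas phase is 33.6 kcal/mol at B3LYP-D3(BJ)/def2-SVP, 38.2 kcal/mol at M06-2X/6-311+G(d,p), 39.9 kcal/mol at M06-2X/6-31G(d), 40.3 kcal/mol at M06-2X/def2-TZVP, 36.8 kcal/mol at PBE0-D3(BJ)/def2-SVP and 37.9 kcal/mol at ωB97X-D/6-311+G(d,p).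

What about the two sides of the reaction? The geometry's own level yields a 10.8 kcal/mol reaction energy in electronic energy between the separate, relaxed molecules of the two sides at B3LYP-D3(BJ)/def2-SVP in the gas phase. With the next level you get a 9.1 kcal/mol reaction energy in electronic energy between the separate, relaxed molecules of the two sides at M06-2X/6-311+G(d,p)//B3LYP-D3(BJ)/def2-SVP in the gas phase. Then you find an 11.7 kcal/mol reaction energy in electronic energy between the separate, relaxed molecules of the two sides at M06-2X/6-31G(d)//B3LYP-D3(BJ)/def2-SVP in the gas phase. After that there is an 11.5 kcal/mol reaction energy in electronic energy between the separate, relaxed molecules of the two sides at M06-2X/def2-TZVP//B3LYP-D3(BJ)/def2-SVP in the gas phase. The list continues with an 11.1 kcal/mol reaction energy in electronic energy between the separate, relaxed molecules of the two sides at PBE0-D3(BJ)/def2-SVP//B3LYP-D3(BJ)/def2-SVP in the gas phase. It closes with a 6.8 kcal/mol reaction energy in electronic energy between the separate, relaxed molecules of the two sides at ωB97X-D/6-311+G(d,p)//B3LYP-D3(BJ)/def2-SVP in the gas phase.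

Now set each barrier against that of the geometry's own level, in the same order. In electronic energy in the gas phase, the change from B3LYP-D3(BJ)/def2-SVP to M06-2X/6-311+G(d,p)//B3LYP-D3(BJ)/def2-SVP raises the barrier, counted from the reactant at its lowest located minimum, by 4.6 kcal/mol. In electronic energy in the gas phase, the change from B3LYP-D3(BJ)/def2-SVP to M06-2X/6-31G(d)//B3LYP-D3(BJ)/def2-SVP raises the barrier, counted from the reactant at its lowest located minimum, by 6.3 kcal/mol. In electronic energy in the gas phase, the change from B3LYP-D3(BJ)/def2-SVP to M06-2X/def2-TZVP//B3LYP-D3(BJ)/def2-SVP raises the barrier, counted from the reactant at its lowest located minimum, by 6.7 kcal/mol. In electronic energy in the gas phase, the change from B3LYP-D3(BJ)/def2-SVP to PBE0-D3(BJ)/def2-SVP//B3LYP-D3(BJ)/def2-SVP raises the barrier, counted from the reactant at its lowest located minimum, by 3.2 kcal/mol. In electronic energy in the gas phase, the change from B3LYP-D3(BJ)/def2-SVP to ωB97X-D/6-311+G(d,p)//B3LYP-D3(BJ)/def2-SVP raises the barrier, counted from the reactant at its lowest located minimum, by 4.2 kcal/mol.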